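Groups first, straight from the drawing: `CC(=O)O[C@@H:9]1[O:1][CH:2]=[C:4]1C>>CC(=O)O/[CH:9]=[C:4](\C)[CH:2]=[O:1]`. On the left stands a single molecule with one ring of four atoms: going round, C9, O1, C2 and C4, with C4 joined back to C9. C9 is the busy atom. It carries an acetoxy group, attached through the ester oxygen, plus one hydrogen, and its two ring neighbours are O1 and C4. It is also the one stereocentre drawn. Next door, C4 carries a methyl group and is double-bonded to C2. C2 has only a hydrogen beyond its ring bonds, and O1 has no substituent at all, just its two ring bonds, to C9 and C2. On the right the ring is gone and an open chain stands in its place, made of the same atoms. C9 still holds the acetoxy group and its hydrogen, C4 still holds the methyl group, and C2 and O1 now make up an aldehyde end.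

As drawn, from left to right, this step is a four-electron ring opening of a 2H-oxete.

Now the account, bond by bond. One bond breaks: O1-C9, the ring bond between the oxygen and the carbon with the acetoxy group. Every other change is in the order of a bond that is already there. O1-C2 rises to a double bond, which turns the ring oxygen into the aldehyde oxygen. C4-C9 rises to a double bond, which puts the acetoxy group and the methyl group on the two ends of one carbon-carbon double bond. C2-C4 drops to a single bond, and the ring's double bond is lost from that position; C2 ends up as the aldehyde carbon hanging on C4. As drawn, C9 goes from a carbon with four single bonds to a doubly bonded carbon, and the stereocentre goes with that change. The acetoxy group and the methyl group keep their own bonds on both sides of the arrow. Two things to pin down for later: how far has the O1-C9 break come at the saddle point, and where does that place this step among the steps of its class?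

Energies are electronic, at B3LYP-D3(BJ)/def2-SVP in the gas phase, counted from the minimum at the reactant end of the path; how far a bond has come means the share made of its change in Wiberg bond order between the path's two ends. 18.0 kcal/mol is the barrier, -28.1 kcal/mol the reaction energy. The saddle point in numbers: O1-C9 1.96 Å (bond order 0.49). At the saddle point the breaking bond has come 49% of its way; its class, 209 steps computed alike, has a median of 48%, with eight of ten from 45% to 57%: this step lies inside that span. Cut in two at their median reaction energy, -27.6 kcal/mol, these steps part so: the more downhill half has its saddle points at a median of 48%, the other half at 50%: 2 points apart, the more downhill half the less far along, but step by step the tie is weak (a correlation of +0.23 between reaction energy and progress; under +0.50): in this class the two halves do not part clearly; this step is of the more downhill half. Taken class by class, 87 classes computed alike: the classes' saddle points lie at a median of 27% in the third with the most downhill median reaction energies (-107.9 kcal/mol to -31.5 kcal/mol), 39% in the middle third, 51% in the third at the uphill end (-9.5 kcal/mol to +39.7 kcal/mol); this step's class, at -27.6 kcal/mol, belongs to the middle third; for related steps textbooks know this direction, the more downhill the earlier the saddle point, as the Hammond postulate. A next step of this step's class has 9 points to allow for around the class's median: eight of ten or more of its steps keep within that.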